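Notes to self on the opening of `CC(=O)[C:1]1(C)[CH:9]=[CH:5][NH:7]1` to `[H]/[N:7]=[CH:5]\[CH:9]=[C:1](\C)C(C)=O`. Start with what sits where. The ring has four atoms: C1, C9, C5 and N7. C1 is the quaternary carbon; it carries a methyl group and an acetyl group besides its two ring bonds. C9 and C5 are the two ring carbons joined by the drawn double bond, each with one hydrogen. N7 carries one hydrogen and links C5 back to C1. With labels the step is `CC(=O)[C:1]1(C)[CH:9]=[CH:5][NH:7]1>>[H]/[N:7]=[CH:5]\[CH:9]=[C:1](\C)C(C)=O`.

Reading the two drawings side by side, C1-N7 breaks. C1-C9 rises to a double bond. C9-C5 drops to a single bond. C5-N7 rises to a double bond. No new single bond appears and no atom moves from one partner to another, so the ring simply opens into a chain that runs from the imine end through C5, C9 and C1 to the acetyl group. The reacting atoms at the transition state form a ring of four atoms.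

What would one say from the structures alone? The forecaster reasoned that bond breaking and the shift of the double bonds would go hand in hand, so that the path should run in one stage through one transition state. The forecaster judged that a four-membered ring would need a good deal of geometric reorganisation, and it reasoned that this should put the transition state in the central region. For the barrier, the forecaster argued that the acetyl group on C1 could take up density from the developing terminus as C1-N7 stretches. The forecaster thought the lone pair on N7 would also help the ring open, and it expected a barrier below that of an all-carbon ring of the same kind.

Now along the path. Two conventions to fix for these notes: unless something else is named, an energy here is an electronic energy at B3LYP-D3(BJ)/def2-SVP in the gas phase, and a barrier is counted from the minimum at the reactant end of the path; and the charges are IAO charges and the bond orders are of Wiberg's kind, in the IAO basis.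

The bond to watch throughout is C1-N7, the only one that is cut. Near the reactant end of the bond-changing stretch, at 1% of the stretch of the path in which the bonds change the electronic energy at B3LYP-D3(BJ)/def2-SVP in the gas phase is 10.3 kcal/mol above the minimum at the reactant end of the path, with C1-N7 at 1.60 Å (bond order 0.90).

Next thing to look at is the same bond at the top of the profile. There, at 56% of that stretch the energy is 32.3 kcal/mol, with C1-N7 at 2.12 Å (bond order 0.54). On the location of the top, the transition state lies at 56% of the stretch of the path in which the bonds change. On the position: the blind forecast that the transition state would be central holds: judged by how far the bond changes have come, the transition state is central. On the shape of the path: the forecast that the path would run in one stage holds: the path has a single stage.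

How high is the climb? The calculation gives a barrier of 32.3 kcal/mol in electronic energy above the minimum at the reactant end of the path at B3LYP-D3(BJ)/def2-SVP in the gas phase. A single point on the same geometries gives a barrier of 35.6 kcal/mol in electronic energy above the minimum at the reactant end of the path at ωB97M-V/def2-TZVP//B3LYP-D3(BJ)/def2-SVP in the gas phase. On the height: the blind forecast of 27.0 kcal/mol for the barrier in electronic energy above the minimum at the reactant end of the path at B3LYP-D3(BJ)/def2-SVP in the gas phase came out 5.3 kcal/mol too low.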